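A: On seeing the structures, the forecaster thought of a formyl group walking across three atoms. The starting molecule is `C[N:9]([N:4]=[O:7])[CH:2]=O` and the product is `C/[N:9]=[N:4]/[O:7][CH:2]=O`.

B: What do the drawings themselves demand?

A: N9-C2 breaks and C2-O7 forms. N9-N4 rises to a double bond. N4-O7 drops to a single bond. The reacting atoms C2, N9, N4 and O7 make a ring of four atoms at the transition state.

B: And how did the forecaster get from there to a barrier?

A: The forecaster pictured a lone pair on O7 pushing onto C2, while it thought the lone pair on N9 would be drawn into the new nitrogen-nitrogen double bond. The forecaster reasoned that a four-centre arrangement with two partial bonds to a trigonal carbon would be costly. It also expected that the carbonyl group would have to twist out of conjugation with N9. The forecaster judged that the formyl hydrogen would leave room in the ring, and it thought the methyl group on N9 would help the developing double bond. From this the forecaster expected a barrier that would be neither trivial nor prohibitive.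

B: What about the geometry of the saddle point?

A: The forecaster assumed that the two bonds to C2 would be of like strength, and it assumed that the reaction would be close to thermoneutral. The carbon should then sit roughly midway between N9 and O7. The forecaster expected both partial bonds to be stretched, with the breaking one guessed somewhat longer than the forming one. The transition state should accordingly lie in the middle of the path.

B: Then the calculation. Where does C2 start and where does it end?

A: The calculation gives N9-C2 at 1.40 Å at the reactant end of the path. On the other side it gives C2-O7 at 1.37 Å at the product end of the path.

B: And in between?

A: The saddle point shows 1.78 Å for C2-O7 and 1.82 Å for N9-C2 at the transition state. It carries a single imaginary frequency of 341i cm-1, and the path runs in one stage.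

B: Which of the two stretches does that mode contain?

A: Both: of the stretching of the two forming and breaking bonds in the imaginary mode, C2-O7 makes up 60%, and of the stretching of the two forming and breaking bonds in the imaginary mode, N9-C2 makes up 40%.

B: Distances are one measure. How are the electrons shared out in the ring?

A: A word on definitions: the bond orders are of Wiberg's kind, in the IAO basis and the charges are IAO charges, at B3LYP-D3(BJ)/def2-SVP. For the bonds to the migrating carbon the calculation finds a C2-O7 bond order of 0.48 at the transition state and an N9-C2 bond order of 0.50. For the backbone it finds an N9-N4 bond order of 1.63 and an N4-O7 bond order of 1.32.

B: Expressed as progress?

A: C2-O7 has made 46% of its change in bond order, and N9-C2 has made 55% of its change in bond order. Averaged, the two forming and breaking bonds have made 50% of their change in bond order on average.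

B: Does charge build up on the migrating carbon or on the oxygen that receives it?

A: The calculation puts C2 with a charge of 0.30 e at the reactant end of the path and C2 with a charge of 0.33 e at the transition state. For the oxygen it gives O7 with a charge of -0.29 e at the reactant end of the path and O7 with a charge of -0.30 e at the transition state.

B: Now the energies. What is the convention?

A: Unless something else is named, an energy here is an electronic energy at ωB97M-V/def2-TZVP on geometries from B3LYP-D3(BJ)/def2-SVP in the gas phase, and a barrier is counted from the minimum at the reactant end of the path. The calculation gives a barrier of 27.9 kcal/mol in electronic energy above the minimum at the reactant end of the path at ωB97M-V/def2-TZVP//B3LYP-D3(BJ)/def2-SVP in the gas phase.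

B: How do the other functionals see it?

A: The same saddle point gives a barrier in electronic energy above the minimum at the reactant end of the path in the gas phase of 29.3 kcal/mol at B3LYP-D3(BJ)/def2-SVP, 30.2 kcal/mol at M06-2X/def2-TZVP and 27.9 kcal/mol at ωB97M-V/def2-TZVP.

B: And the energy of the product relative to the starting molecule?

A: The calculation gives a reaction energy of 3.9 kcal/mol in electronic energy between the minima at the two ends of the path at ωB97M-V/def2-TZVP//B3LYP-D3(BJ)/def2-SVP in the gas phase.

B: Then go through the guesses one at a time. The height?

A: The blind forecast of 30.0 kcal/mol for the barrier in electronic energy above the minimum at the reactant end of the path at ωB97M-V/def2-TZVP//B3LYP-D3(BJ)/def2-SVP in the gas phase came out 2.1 kcal/mol too high.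

B: The forming bond?

A: The blind forecast of 1.85 Å for C2-O7 at the transition state came out 0.07 Å too long, which counts as a hit.

B: The breaking bond?

A: The forecast of 1.95 Å for N9-C2 came out 0.13 Å too long, which counts as a hit.

B: And the place of the saddle point on the path?

A: The blind forecast that the transition state would be central holds: the transition state is central.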